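In `COC(=O)[N-:3][N+:4](C)=[CH2:2]` the ester group sits on N3, a methyl group sits on N4, and C2 carries two hydrogens and is joined to N4 by a double bond. In `CS[C:5]#[C:9]C` a methylthio group sits on C5 and a methyl group on C9, at the two ends of the triple bond. C2-C5 forms and N3-C9 forms in the same step, C2-N4 drops to a single bond, and a double bond remains between C5 and C9. The product holds a five-membered ring.

From these structures the forecaster reasoned that the ester group would pull density away from N3. It reasoned that the methylthio group would push density toward C9 and leave C5 relatively electron-poor. The forecaster judged that C2 would remain an electrophilic carbon. It thought the pairing of C2 with C5 and of N3 with C9 to be a poor polarity match. It expected a barrier toward the upper end of the range for additions of this kind. It expected a strongly downhill reaction, since two pi bonds would be traded for two sigma bonds.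

For the numbers that follow, the level is ωB97M-V/def2-TZVP//B3LYP-D3(BJ)/def2-SVP in the gas phase and the energies are given in electronic energy, unless something else is named; a barrier is counted from the separated molecules. The calculation places the saddle point at a barrier of 5.0 kcal/mol in electronic energy above the separated molecules at ωB97M-V/def2-TZVP//B3LYP-D3(BJ)/def2-SVP in the gas phase. The blind forecast of 19.0 kcal/mol for the barrier in electronic energy above the separated molecules at ωB97M-V/def2-TZVP//B3LYP-D3(BJ)/def2-SVP in the gas phase lies 14.0 kcal/mol over the calculated value.

Adding the zero-point term yields a barrier of 6.2 kcal/mol in electronic energy with zero-point energy above the separated molecules at ωB97M-V/def2-TZVP//B3LYP-D3(BJ)/def2-SVP in the gas phase. The next kind of energy brings a barrier of 5.7 kcal/mol in enthalpy above the separated molecules at ωB97M-V/def2-TZVP//B3LYP-D3(BJ)/def2-SVP in the gas phase. The harmonic free energy comes to a barrier of 20.4 kcal/mol in free energy (harmonic, 1 atm) above the separated molecules at ωB97M-V/def2-TZVP//B3LYP-D3(BJ)/def2-SVP in the gas phase. Treating the low modes after Grimme gives a barrier of 20.3 kcal/mol in free energy (low modes after Grimme, 1 atm) above the separated molecules at ωB97M-V/def2-TZVP//B3LYP-D3(BJ)/def2-SVP in the gas phase.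

For dissolved molecules the standard state of a free energy is a fixed molar concentration, whereas a gas takes a fixed pressure. On that footing the harmonic treatment stands at a barrier of 18.5 kcal/mol in free energy (harmonic, 1 M) above the separated molecules at ωB97M-V/def2-TZVP//B3LYP-D3(BJ)/def2-SVP in the gas phase. The Grimme treatment then gives a barrier of 18.4 kcal/mol in free energy (low modes after Grimme, 1 M) above the separated molecules at ωB97M-V/def2-TZVP//B3LYP-D3(BJ)/def2-SVP in the gas phase.

The count can also start from the complex of the two partners, the minimum at the reactant end of the path, which gives a barrier of 12.8 kcal/mol in electronic energy above the complex of the two partners at ωB97M-V/def2-TZVP//B3LYP-D3(BJ)/def2-SVP in the gas phase. Counted from the complex of the two partners the barrier in electronic energy at B3LYP-D3(BJ)/def2-SVP in the gas phase is 9.8 kcal/mol higher than counted from the separated molecules. One caution: in a basis of this size each partner borrows the other's basis functions once the two are close, which lowers the complex and the transition state by a few kcal/mol against the separated molecules (basis-set superposition).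

At the far end of the path, the step closes with a reaction energy in electronic energy between the separate, relaxed molecules of the two sides at ωB97M-V/def2-TZVP//B3LYP-D3(BJ)/def2-SVP in the gas phase that comes to -67.3 kcal/mol. The blind forecast of -48.0 kcal/mol for the reaction energy in electronic energy between the separate, relaxed molecules of the two sides at ωB97M-V/def2-TZVP//B3LYP-D3(BJ)/def2-SVP in the gas phase lies 19.3 kcal/mol over the calculated value.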